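Bonds to make and break, by label, in `CC(=O)OC[C:1]([N-:3][N+:4]#[C:8]C)=[O:6]>>CC(=O)OC[c:1]1[n:3][n:4][c:8](C)[o:6]1`: C8-O6 is the one bond to make, no bond breaks outright, and N3-C1, C8-N4 and C1-O6 change their order. As drawn, from left to right, this step is a ring closure of an N-acyl nitrile imine to a 1,3,4-oxadiazole.

Reactant, read along the chain. At the far end sits an acetate ester: its carbonyl carbon bears a methyl group, and its single-bonded oxygen is joined to a methylene carbon. That methylene is bonded to C1, and this ester arm is untouched by the bond changes. C1 is a carbonyl carbon, with a double bond to O6 and a single bond to N3. N3 carries the formal negative charge and is bonded to C1 and N4. N4 carries the formal positive charge and has a triple bond to C8. C8 has one other neighbour, a methyl group. The reacting atoms therefore form an open chain of five, O6, C1, N3, N4, C8, with O6 at one end and C8 at the other, and the molecule as a whole is neutral, its two opposite charges on neighbouring nitrogens.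

C8-O6 joins the two ends of that chain, so a five-membered ring closes. Written with alternating bonds, the ring has N3-C1 risen to a double bond, C1-O6 dropped to a single bond and C8-N4 as a double bond; neither nitrogen bears a formal charge now, O6 is the ring oxygen, C1 bears the ester arm and C8 the methyl group.

Gas phase, electronic energies, barriers from the reactant at its lowest located minimum; the geometries come from B3LYP-D3(BJ)/def2-SVP. This step's barrier is 8.7 kcal/mol at B3LYP/def2-SVP and 7.6 kcal/mol at B3LYP-D3(BJ)/def2-SVP: it moves by -1.1 kcal/mol. The 97 steps of its class computed alike show -1.1 kcal/mol in the median for that change, eight of ten between -1.2 kcal/mol and -0.8 kcal/mol: this step lies inside that span. What to allow for on a next step of this class computed alike: 0.3 kcal/mol around the barrier at B3LYP/def2-SVP with the class's median added, as in eight of ten or more of these steps. For this step the sum is 7.6 kcal/mol and the barrier at B3LYP-D3(BJ)/def2-SVP 7.6 kcal/mol: 0.0 kcal/mol apart, within the allowance; without the median added the miss is 1.1 kcal/mol; this step is one of the 97 steps counted.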